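Faced with `C[O:4][CH:2](O)[C:1](C)=[CH2:6]>>C[O:4][CH2:6]/[C:1](C)=[CH:2]/O`, the forecaster pictured a single shift of the methoxy oxygen O4 from C2 to C6 through a four-membered arrangement. The drawn structures settle the bookkeeping. C6-O4 forms and C2-O4 breaks, while C1-C6 drops to a single bond and C2-C1 rises to a double bond. The hydroxyl group stays on C2 and the methyl group stays on C1, and O4 keeps its own methyl group from one side of the arrow to the other.

The forecaster judged a shift of this kind to be orbitally awkward for a closed-shell path. It reasoned that charge separation would ease the cost. The hydroxyl group on C2 should donate lone-pair density as the carbon-oxygen bond loosened, and the methyl group on C1 should help to stabilise the positive fragment. The departing oxygen would carry the matching negative charge, so the transition state should look like a tight ion pair with the oxygen in contact with both termini. The forecaster argued that the price of separating charge would still weigh on the barrier, and it set its estimate by that balance.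

For the geometry, the forecaster reasoned that both partial bonds should be long and alike, since O4 would interact with both termini. The breaking C2-O4 bond should be stretched with help from the hydroxyl group, while C6-O4 would stay the longer of the two at the less stabilised methylene end. The forecaster assumed that reactant and product would lie close in energy, so the transition state should sit centrally.

The calculation can now speak to each of these items. In what comes next, unless something else is named, an energy here is an electronic energy at ωB97M-V/def2-TZVP on geometries from B3LYP-D3(BJ)/def2-SVP in the gas phase, and a barrier is counted from the minimum at the reactant end of the path. The step costs a 67.0 kcal/mol barrier in electronic energy above the minimum at the reactant end of the path at ωB97M-V/def2-TZVP//B3LYP-D3(BJ)/def2-SVP in the gas phase. The blind forecast of 42.0 kcal/mol for the barrier in electronic energy above the minimum at the reactant end of the path at ωB97M-V/def2-TZVP//B3LYP-D3(BJ)/def2-SVP in the gas phase lies 25.0 kcal/mol under the calculated value. For the step as a whole there is a reaction energy in electronic energy between the minima at the two ends of the path at ωB97M-V/def2-TZVP//B3LYP-D3(BJ)/def2-SVP in the gas phase that comes to 3.9 kcal/mol.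

The geometry comes next. At the saddle point the reacting atoms O4, C2, C1 and C6 form a ring of four atoms. The bond being made ends as C6-O4 at 1.41 Å at the product end of the path, and the optimised structure has C6-O4 at 2.24 Å at the transition state. The forecast of 2.15 Å for C6-O4 is 0.09 Å shorter than the calculated value and counts as a hit. For the other bond to oxygen the path has C2-O4 at 1.41 Å at the reactant end of the path and C2-O4 at 2.30 Å at the transition state. The forecast of 2.05 Å for C2-O4 is 0.25 Å shorter than the calculated value. The guess that C6-O4 would be the longer of the two partial bonds does not hold.

Electronic structure gives a second view of the same point. Here, by bond order is meant the Wiberg bond order in the IAO basis, by charge the IAO charge, at B3LYP-D3(BJ)/def2-SVP. The two bonds to oxygen appear as C6-O4 with a bond order of 0.35 at the transition state and C2-O4 with a bond order of 0.29. The carbon frame appears as C1-C6 with a bond order of 1.51 and C2-C1 with a bond order of 1.34.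

The moving oxygen carries a charge of -0.39 e on O4 at the reactant end of the path and a charge of -0.59 e on O4 at the transition state. The carbon at the departing end has a charge of 0.28 e on C2 at the reactant end of the path and a charge of 0.19 e on C2 at the transition state. The methylene end has a charge of -0.31 e on C6 at the reactant end of the path and a charge of -0.15 e on C6 at the transition state.

The motion across the saddle point can be described as well. The optimised structure has a single imaginary frequency of 256i cm-1. Of the stretching of the two forming and breaking bonds in the imaginary mode, C6-O4 makes up 79%, and of the stretching of the two forming and breaking bonds in the imaginary mode, C2-O4 makes up 21%.

What remains is how the bonds move along the path. Along the path the bonds change in one stage, and along the path C2-O4 changes before C6-O4. C6-O4 has covered 36% of the way to its product bond order at the transition state, and C2-O4 has covered 70% of the way to its product bond order. At the transition state, C6-O4 is less advanced than C2-O4. The calculation assigns a synchronicity of 0.67 at the transition state. The two forming and breaking bonds have made 53% of their change in bond order on average at the transition state. As for the position of the transition state, the blind forecast that the transition state would be central holds: the saddle point is central.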